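Look at what sits on the reacting atoms in `COC(=O)[N-:1]/[N+:5](C)=[N:3]/C.FC[C:4]#[CH:9]>>COC(=O)[N:1]1[N:5](C)[N:3](C)[C:4](CF)=[CH:9]1`. N1 carries the ester group and a formal negative charge. N5 carries a methyl group and a formal positive charge, and N3 carries a methyl group too. On the alkyne, C4 carries the fluoromethyl group, and C9 is the end with a hydrogen. Which bonds are new on the right? N3-C4 and N1-C9 are new bonds, and a ring of five atoms closes. N3-N5 is drawn double on the left and single on the right. C4-C9 is drawn triple on the left and double on the right.

As drawn, from left to right, this step is a 1,3-dipolar cycloaddition of an azimine to an alkyne.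

What would you expect from these structures alone? The forecaster reasoned that the azimine was poorly stabilised and carried a high-lying filled orbital. It reasoned that the terminal alkyne made a good partner. The forecaster concluded that the addition would come easily. And the energy of the whole step? The forecaster argued that two strong sigma bonds would replace one alkyne pi bond and the weak pi system of the dipole. It reasoned that the loss of the unstable dipole would carry the step downhill.

To measure the climb, fix the convention: the level is ωB97M-V/def2-TZVP//B3LYP-D3(BJ)/def2-SVP in the gas phase and the energies are given in electronic energy, unless something else is named; a barrier is counted from the separated molecules. The calculation gives a barrier of 9.7 kcal/mol in electronic energy above the separated molecules at ωB97M-V/def2-TZVP//B3LYP-D3(BJ)/def2-SVP in the gas phase. The blind forecast of 11.0 kcal/mol for the barrier in electronic energy above the separated molecules at ωB97M-V/def2-TZVP//B3LYP-D3(BJ)/def2-SVP in the gas phase came out 1.3 kcal/mol too high, which counts as a hit.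

Is that the only number you could call the barrier? Start with the zero-point energy, and you reach a barrier of 10.9 kcal/mol in electronic energy with zero-point energy above the separated molecules at ωB97M-V/def2-TZVP//B3LYP-D3(BJ)/def2-SVP in the gas phase. The enthalpy shows a barrier of 10.3 kcal/mol in enthalpy above the separated molecules at ωB97M-V/def2-TZVP//B3LYP-D3(BJ)/def2-SVP in the gas phase. Free energy is the next kind, and here the saddle point stands at a barrier of 24.0 kcal/mol in free energy (harmonic, 1 atm) above the separated molecules at ωB97M-V/def2-TZVP//B3LYP-D3(BJ)/def2-SVP in the gas phase. Change the treatment of the low modes and you have a barrier of 24.3 kcal/mol in free energy (low modes after Grimme, 1 atm) above the separated molecules at ωB97M-V/def2-TZVP//B3LYP-D3(BJ)/def2-SVP in the gas phase. What remains to choose? The standard state is the reference concentration or pressure at which every species is counted in a free energy. Switch it and you get a barrier of 22.1 kcal/mol in free energy (harmonic, 1 M) above the separated molecules at ωB97M-V/def2-TZVP//B3LYP-D3(BJ)/def2-SVP in the gas phase. Switch it with the other treatment of the low modes and you get a barrier of 22.4 kcal/mol in free energy (low modes after Grimme, 1 M) above the separated molecules at ωB97M-V/def2-TZVP//B3LYP-D3(BJ)/def2-SVP in the gas phase.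

How much hangs on the level of theory? On the geometries optimised at B3LYP-D3(BJ)/def2-SVP, the saddle point's and those of the minima on both sides, the barrier in electronic energy above the separated molecules in the gas phase comes to 4.4 kcal/mol at B3LYP-D3(BJ)/def2-SVP, 8.0 kcal/mol at M06-2X/6-311+G(d,p), 5.9 kcal/mol at M06-2X/6-31G(d), 3.2 kcal/mol at PBE0-D3(BJ)/def2-SVP and 9.7 kcal/mol at ωB97M-V/def2-TZVP. Now take each of the others in turn. Set against B3LYP-D3(BJ)/def2-SVP, M06-2X/6-31G(d)//B3LYP-D3(BJ)/def2-SVP raises the barrier, counted from the separated molecules, by 1.5 kcal/mol, both in electronic energy in the gas phase. Set against B3LYP-D3(BJ)/def2-SVP, M06-2X/6-311+G(d,p)//B3LYP-D3(BJ)/def2-SVP raises the barrier, counted from the separated molecules, by 3.6 kcal/mol, both in electronic energy in the gas phase. Set against B3LYP-D3(BJ)/def2-SVP, PBE0-D3(BJ)/def2-SVP//B3LYP-D3(BJ)/def2-SVP lowers the barrier, counted from the separated molecules, by 1.2 kcal/mol, both in electronic energy in the gas phase.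

Where does the step lead? You find a reaction energy in electronic energy between the minima at the two ends of the path at ωB97M-V/def2-TZVP//B3LYP-D3(BJ)/def2-SVP in the gas phase that comes to -48.5 kcal/mol. The geometry's own level gives a reaction energy in electronic energy between the minima at the two ends of the path at B3LYP-D3(BJ)/def2-SVP in the gas phase that comes to -48.3 kcal/mol. The calculation also reports a reaction energy in electronic energy between the separate, relaxed molecules of the two sides at ωB97M-V/def2-TZVP//B3LYP-D3(BJ)/def2-SVP in the gas phase that comes to -65.0 kcal/mol. The blind forecast of -48.0 kcal/mol for the reaction energy in electronic energy between the separate, relaxed molecules of the two sides at ωB97M-V/def2-TZVP//B3LYP-D3(BJ)/def2-SVP in the gas phase came out 17.0 kcal/mol too high.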